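Notes to self on a one-group swap in a sulfoxide elimination. The reaction as drawn for the trifluoromethyl member: `CC[C:6](CC(F)(F)F)([CH2:8]C)[S@@:4](C)=[O:3]>>CC/[C:6](CC(F)(F)F)=[CH:8]/C.C[S:4][OH:3]`. C6 carries S4, two ethyl groups and a methylene that bears the trifluoromethyl group. C8 is the inner carbon of one ethyl, H8 sits on C8, and S4 holds a methyl group and O3. Drawn bond changes: H8-O3 forms, H8-C8 breaks, C6-S4 breaks, S4-O3 drops to a single bond, and C8-C6 rises to a double bond. That gives the alkene `C/[CH:8]=[C:6](/CC)CC(F)(F)F` and the sulfenic acid `CSO`. The other member, `CC[C:6]([CH2:8]C)(CC#N)[S@:4](C)=[O:3]`, has a cyano group in place of the trifluoromethyl group. The swap sits on that methylene, next to C6 and on no reacting atom.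

The forecaster pictured a transition state with partial positive charge on C6. It reasoned that both groups would disfavour that charge and that the cyano group would do so the more effectively. The cyano member should then have the higher barrier. The forecaster assumed that turning C6 into an alkene carbon would bring greater relief to the larger trifluoromethyl group and lower that member's barrier. The methylene in between should damp both effects.

Unless something else is named, barriers are counted from the reactant at its lowest located minimum and given in electronic energy, in the gas phase, at ωB97M-V/def2-TZVP//B3LYP-D3(BJ)/def2-SVP. On the direction of the effect, the blind forecast that the trifluoromethyl member would have the lower barrier holds: the barrier in electronic energy above the reactant at its lowest located minimum at ωB97M-V/def2-TZVP//B3LYP-D3(BJ)/def2-SVP in the gas phase for the trifluoromethyl member, 33.0 kcal/mol, is lower than that for the cyano member, 34.1 kcal/mol. The blind forecast of 1.5 kcal/mol for the gap by which the trifluoromethyl member would lie below the other, both barriers taken in electronic energy above the reactant at its lowest located minimum at ωB97M-V/def2-TZVP//B3LYP-D3(BJ)/def2-SVP in the gas phase, came out 0.4 kcal/mol too large, which counts as a hit. Back to the pair itself: the barrier in electronic energy above the reactant at its lowest located minimum at ωB97M-V/def2-TZVP//B3LYP-D3(BJ)/def2-SVP in the gas phase of the cyano member lies 1.1 kcal/mol above that of the trifluoromethyl member.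

Then the transition states. The charges are IAO charges and the bond orders are of Wiberg's kind, in the IAO basis, at B3LYP-D3(BJ)/def2-SVP. Take the breaking C6-S4 bond at the carbon beside the changed arm, then the two bonds to H8, then the charges: the two members are about the same in the H8-O3 distance, the H8-C8 distance, the C6-S4 distance, the charge on H8, the charge on C8, the charge on C6, the charge on S4 and the charge on O3, all at the transition state. For H8 in transit, at the transition state of the trifluoromethyl member, H8-C8 and H8-O3 are about equally far along, and at the transition state of the cyano member, H8-C8 and H8-O3 are about equally far along. On the position along the path, the transition state is central in both members.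

Where the step ends, with alkene and sulfenic acid apart, the reaction energy in electronic energy between the separate, relaxed molecules of the two sides at ωB97M-V/def2-TZVP//B3LYP-D3(BJ)/def2-SVP in the gas phase for the cyano member, 15.1 kcal/mol, is higher than that for the trifluoromethyl member, 12.7 kcal/mol. The same two saddle points also come with a second pair of barriers: the barrier in electronic energy above the reactant at its lowest located minimum at B3LYP-D3(BJ)/def2-SVP in the gas phase for the trifluoromethyl member, 21.5 kcal/mol, and that for the cyano member, 21.9 kcal/mol, are about the same.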